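Which bonds have to be made and broken in `CC[C:8](=[CH2:4])[CH2:9][O:7][S@@:2](C)=O>>CC[C:8]([CH2:4][S:2](C)(=O)=[O:7])=[CH2:9]`? C4-S2 has to form and C9-O7 has to break.

The step drawn here, read from left to right, is a [2,3] rearrangement of an allyl sulfinate to an allyl sulfone.

What does the reactant carry at its reacting atoms? In `[CH2:4]=[C:8](CC)[CH2:9][O:7][S@@:2](C)=O`, S2 is a stereocentre that bears a methyl group, a doubly bonded oxygen and O7. O7 links S2 to the methylene C9. C9 is attached to C8, which bears an ethyl group and a double bond to the terminal methylene C4.

What is new in the product? In `[CH2:9]=[C:8](CC)[CH2:4][S:2](C)(=O)=[O:7]`, C4 is a methylene bonded to S2, and S2, no longer a stereocentre, bears two doubly bonded oxygens. O7-S2 rises to a double bond, C8-C9 rises to a double bond, and C4-C8 drops to a single bond, which makes C9 the terminal methylene.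

Barriers from the reactant at its lowest located minimum, in electronic energy, in the gas phase, on geometries optimised at B3LYP-D3(BJ)/def2-SVP.

Between B3LYP-D3(BJ)/def2-SVP and B3LYP-D3(BJ)/def2-TZVP this step's barrier moves by -7.2 kcal/mol: from 35.7 kcal/mol to 28.5 kcal/mol. For that change the class's median is -7.1 kcal/mol over 98 steps computed alike; eight of ten lie between -7.8 kcal/mol and -6.1 kcal/mol; this step lies inside that span.

The B3LYP-D3(BJ)/def2-TZVP barrier of a next step computed alike is estimated from its B3LYP-D3(BJ)/def2-SVP barrier by adding the class's median, and 1.0 kcal/mol is the allowance: for eight of ten or more of the counted steps the allowance was enough. Left as it stands, this step's 35.7 kcal/mol at B3LYP-D3(BJ)/def2-SVP lies 7.2 kcal/mol from its barrier at B3LYP-D3(BJ)/def2-TZVP; adding the median gives 28.6 kcal/mol and leaves 0.1 kcal/mol: within the allowance. This step belongs to the 98 steps counted.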